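The question is which bonds are new and which are gone when the two molecules of this reaction become one: `C/[N+:3]([CH2-:6])=[CH:8]\C#N.C/[CH:9]=[CH:1]/C=O>>C[N:3]1[CH2:6][C@H:1](C=O)[C@@H:9](C)[C@H:8]1C#N`.

In the nitrogen-containing molecule, N3 bears a methyl group and a formal positive charge. It is joined to C6, a methylene end with a formal negative charge, and doubly bonded to C8, which bears one hydrogen and a cyano group. In the aldehyde, C1 bears the formyl group and C9 bears a methyl group, each with one hydrogen, and a carbon-carbon double bond joins the two.

As drawn, from left to right, this step is a 1,3-dipolar cycloaddition of an azomethine ylide to an alkene.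

The ylide brings the three atoms C6, N3 and C8; the alkene brings C9 and C1. Two bonds form, C8-C9 and C6-C1, and no atom leaves either molecule. C9-C1 drops to a single bond. On the product side, N3 is drawn with a single bond to C8, and both formal charges are gone.

The product is a pyrrolidine, a saturated ring of five atoms, one of them nitrogen. Its ring runs from N3 through C6, C1, C9 and C8 and back to N3. C1, C9 and C8 are stereocentres of defined configuration as drawn.

Both levels are run on one set of geometries, from B3LYP-D3(BJ)/def2-SVP; a reaction energy is the difference between the separate, relaxed molecules of the two sides; the energies are electronic, in the gas phase.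

At B3LYP-D3(BJ)/def2-SVP this step's reaction energy is -52.2 kcal/mol; at B3LYP-D3(BJ)/def2-TZVP it is -45.9 kcal/mol: a shift of +6.3 kcal/mol.

In this class, with 449 steps counted, the median shift is +6.7 kcal/mol and eight of ten fall between +5.9 kcal/mol and +8.0 kcal/mol; this step is among those counted and lies inside that span.

With a further step of this class in hand, the estimate of the reaction energy at B3LYP-D3(BJ)/def2-TZVP is the value at B3LYP-D3(BJ)/def2-SVP plus 6.7 kcal/mol; 1.3 kcal/mol is the margin, that span's farthest reach from its median; the margin tells how well the one level can stand in for the other in this class, not how accurate either is.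

For this step the rule yields -52.2 kcal/mol plus 6.7 kcal/mol, that is -45.5 kcal/mol; the calculation at B3LYP-D3(BJ)/def2-TZVP has -45.9 kcal/mol, a gap of 0.4 kcal/mol, inside the margin. With the geometries unchanged, a better level, ωB97M-V/def2-TZVP, gives this step a reaction energy of -61.0 kcal/mol.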